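Two dienes meet the same aldehyde, `N#Cc1cccc(C=O)c1`, whose benzene ring carries a cyano group. In the methoxy member, `CO[C:8]([CH:4]=[CH2:6])=[CH2:1].N#Cc1cccc([CH:5]=[O:3])c1>>CO[C:8]1=[CH:4][CH2:6][O:3][C@@H:5](c2cccc(C#N)c2)[CH2:1]1`, the methoxy group sits on C8, an inner carbon of the diene joined to C1 and C4. C8 forms no new bond of its own, but it stands next to C1, which does. The trifluoromethyl member starts from `C=CC(=C)C(F)(F)F`, with a trifluoromethyl group on the same carbon and nothing else changed.

In both members two bonds form: C1-C5 joins a diene end to the aldehyde carbon, and C6-O3 joins the other diene end to the aldehyde oxygen. A ring of six atoms closes. C5-O3, C1-C8 and C4-C6 drop to single bonds, and C8-C4 rises to a double bond.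

What should the group on C8 do to the barrier? The forecaster reasoned that the diene would supply electron density and the carbonyl would accept it. A methoxy group on C8 should make the diene a better partner for the carbonyl, and a trifluoromethyl group should make it a poor one. The forecaster concluded that the methoxy member would have the lower barrier, and it guessed a figure for the gap between the two barriers.

The level is ωB97M-V/def2-TZVP//B3LYP-D3(BJ)/def2-SVP in the gas phase, the energies are given in electronic energy and a barrier is counted from the separated molecules, unless something else is named. The members are compared by their exo transition states, and the endo ones are left out. The blind forecast that the methoxy member would have the lower barrier holds: the barrier in electronic energy above the separated molecules at ωB97M-V/def2-TZVP//B3LYP-D3(BJ)/def2-SVP in the gas phase for the methoxy member, 23.7 kcal/mol, is lower than that for the trifluoromethyl member, 25.5 kcal/mol. On the size of the gap, the blind forecast of 9.0 kcal/mol for the gap by which the methoxy member would lie below the other, both barriers taken in electronic energy above the separated molecules at ωB97M-V/def2-TZVP//B3LYP-D3(BJ)/def2-SVP in the gas phase, came out 7.2 kcal/mol too large. In the calculation, the barrier in electronic energy above the separated molecules at ωB97M-V/def2-TZVP//B3LYP-D3(BJ)/def2-SVP in the gas phase of the trifluoromethyl member lies 1.8 kcal/mol above that of the methoxy member.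

What do the two transition states look like? The bond orders are of Wiberg's kind, in the IAO basis, at B3LYP-D3(BJ)/def2-SVP. C1 is joined to C8, and the bond to ask about now is C1-C5. The share of its change in bond order that C1-C5 has made at the transition state of the trifluoromethyl member, 43%, is smaller than that at the transition state of the methoxy member, 53%.

The other new bond, C6-O3, lies at the opposite end of the diene. The share of its change in bond order that C6-O3 has made at the transition state of the trifluoromethyl member, 42%, is larger than that at the transition state of the methoxy member, 35%. Each member's two bonds can then be set against each other: at the transition state of the methoxy member, C6-O3 is less advanced than C1-C5, and C1-C5 and C6-O3 are about equally far along at the transition state of the trifluoromethyl member.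

How evenly do the bonds change? The synchronicity at the transition state of the methoxy member, 0.80, is smaller than that at the transition state of the trifluoromethyl member, 0.99.

Where on the path do these saddle points stand? The mean share of their change in bond order that the two forming bonds have made at the transition state of the methoxy member, 44%, and that at the transition state of the trifluoromethyl member, 42%, are about the same, and the transition state is central in both members.

Where does the step end? In the calculation, the reaction energy in electronic energy between the separate, relaxed molecules of the two sides at ωB97M-V/def2-TZVP//B3LYP-D3(BJ)/def2-SVP in the gas phase for the methoxy member, -26.1 kcal/mol, is higher than that for the trifluoromethyl member, -28.5 kcal/mol.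

Beside the barriers already given stands a second pair: the barrier in electronic energy above the separated molecules at B3LYP-D3(BJ)/def2-SVP in the gas phase for the methoxy member, 19.1 kcal/mol, and that for the trifluoromethyl member, 19.6 kcal/mol, are about the same.

Does the progress of C1-C5 at the transition state go along with the barrier in this pair?

In this pair the lower barrier in electronic energy above the separated molecules at ωB97M-V/def2-TZVP//B3LYP-D3(BJ)/def2-SVP in the gas phase goes with the larger share of its change in bond order that C1-C5 has made at the transition state.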